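`CC1O[CH:9]1[NH:3][CH2:7][CH2:2]O`

Notes on this one, groups first: C9 sits in a three-membered ring with an oxygen and a methyl-bearing carbon, and it carries H9 and the amine nitrogen N3, while N3 leads through C7 to C2, which carries a hydroxyl group: `CC1O[CH:9]1[NH:3][CH2:7][CH2:2]O>>C[C@H]1O[C-:9]1[NH+:3]=[CH2:7].O[CH3:2]`. A class here gathers steps in which the same bonds change; in this step a carbon-hydrogen bond forms, a carbon-carbon bond breaks, a carbon-hydrogen bond breaks and a carbon-nitrogen single bond becomes a double bond; its fellow members are steps that start from one molecule, from two public data sets, recomputed here. Of a structure only the changing bonds, and which of them have an atom in common, decide on membership; 9 non-hydrogen atoms is the largest member's size.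

The reactant is one neutral molecule, a secondary amine. N3 bears one hydrogen and joins C9 to C7. C7 and C2 are both methylene carbons, bonded to each other, and they form the arm that ends in the hydroxyl group. C2-C7 breaks, separating the two methylene carbons of the arm. C9-H9 breaks as well. C2-H9 forms, and in the reactant N3 and C7 stand between the two carbons involved, C9 and C2. C7-N3 rises to a double bond. Two fragments come out of the step. One is methanol, `[CH3:2]O`, where C2 now bears three hydrogens and the hydroxyl group. The other, `[CH2:7]=[NH+:3][C-:9]1O[C@@H]1C`, is neutral overall: C7 is a methylene end doubly bonded to N3, N3 has a formal positive charge, and C9 bears a formal negative charge in place of H9.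

B3LYP-D3(BJ)/def2-SVP for energies, geometries and harmonic frequencies alike, an ideal gas at 298.15 K and 1 atm; in this class one molecule passes through the saddle point, and barriers count from the minimum at the reactant end of the path. Three terms lead from the electronic barrier to the free energy of activation: zero-point energy, thermal enthalpy, and minus the temperature times the entropy, each as a change. -5.7 kcal/mol: that is the correction of this step, whose barrier is 83.8 kcal/mol in electronic energy and 78.1 kcal/mol in free energy. By itself the entropy term is -0.3 kcal/mol: on one molecule's way to the saddle point, translation and nearly all rotation stay as they were. 38 of this class's steps give a median correction of -5.9 kcal/mol; their middle four fifths span -7.3 kcal/mol to -3.7 kcal/mol; the step told here lies inside that range. On a further step of the class take 5.9 kcal/mol off the electronic barrier and keep a margin of 2.2 kcal/mol: that held in at least four of five counted steps. 83.8 kcal/mol less 5.9 kcal/mol leaves 77.9 kcal/mol; computed: 78.1 kcal/mol; the gap, 0.2 kcal/mol, lies inside the margin. B3LYP-D3(BJ)/def2-SVP puts this step's electronic barrier too low: on the same geometries ωB97M-V/def2-TZVP gives 92.8 kcal/mol.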